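Bonds to track in `CCOC(=O)[C@H:6]1[CH:5]=[N:7][CH2:2]1>>CCOC(=O)/[CH:6]=[CH:5]\[N:7]=[CH2:2]`: C6-C2 breaks, C6-C5 rises to a double bond, N7-C2 rises to a double bond, and C5-N7 drops to a single bond. That is the whole list: one bond breaks, none forms, and the other three change order.

As drawn, from left to right, this step is a four-electron ring opening of a 1-azetine.

Now atom by atom, starting with the reactant. `CCOC(=O)[C@H:6]1[CH:5]=[N:7][CH2:2]1` is a four-membered ring of three carbons and one nitrogen. Walking round it gives C6, C5, N7, C2 and back to C6. The one double bond inside the ring is C5-N7. C5 carries one hydrogen. N7 carries no hydrogen and no group; its two ring neighbours are C5 and C2. C2 is a methylene carbon, joined to N7 and C6, and it bears nothing beyond its two hydrogens. C6 is the substituted ring carbon: it holds one hydrogen and the ethyl ester group, attached through the ester's carbonyl carbon, and it is drawn as a stereocentre with a defined configuration. So the ester group sits directly on one end of C6-C2, and it is also the neighbour of C5 through C6.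

On to the product. `[CH2:2]=[N:7]/[CH:5]=[CH:6]\C(=O)OCC` has no ring. It is an open chain with C2, N7, C5 and C6 in a row, the methylene end at C2 and the ester group at C6. C6 and C2 now stand at opposite ends of the chain, with C5 and N7 between them. The connections C6-C5, C5-N7 and N7-C2 all remain as bonds, and what differs is their order: two double bonds, N7-C2 and C6-C5, with the single bond C5-N7 between them. Hydrogens stay where they were: two on C2, one each on C5 and C6, none on N7. C6 is no longer a stereocentre. The double bond at C6-C5 is drawn with a defined geometry, the ester group and N7 cis across it. The ethyl ester group itself has no bond on the list of changes.

Counted from the minimum at the reactant end of the path, the energies are electronic, at B3LYP-D3(BJ)/def2-SVP in the gas phase; how far a bond has come is measured by the share made of its change in Wiberg bond order from end to end of the path. The step has a barrier of 31.6 kcal/mol and a reaction energy of -8.8 kcal/mol. At the saddle point C6-C2 measures 2.16 Å (bond order 0.54). The breaking bond has come 46% of its way at the saddle point; the 284 steps of its class computed alike show a median of 46%, eight of ten between 44% and 50%: this step lies inside that span. Halved at the median of their reaction energies, -6.2 kcal/mol, these steps show a median of 45% at the saddle points of the more downhill half and of 47% in the other half: in this class the bonds have come less far at the saddle points of the more downhill steps; this step is of the more downhill half. Taken class by class, 87 classes computed alike: the classes' saddle points lie at a median of 27% in the third with the most downhill median reaction energies (-107.9 kcal/mol to -31.5 kcal/mol), 39% in the middle third, 51% in the third at the uphill end (-9.5 kcal/mol to +39.7 kcal/mol); this step's class, at -6.2 kcal/mol, belongs to the last third; for related steps textbooks know this direction, the more downhill the earlier the saddle point, as the Hammond postulate. Within 4 points of the median of this step's class: there lie eight of ten or more of its steps, and so much a next step of the class has to allow for; less far the more downhill that next step is.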